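`FC(F)(F)c1cccc[n:8]1.CC(C)[C:9](=[O:4])[O:1][OH:6]`

The bonds to watch are N8-O6, H6-O4, O6-H6 and O6-O1, all in this drawing: `FC(F)(F)c1cccc[n:8]1.CC(C)[C:9](=[O:4])[O:1][OH:6]>>FC(F)(F)c1cccc[n+:8]1[O-:6].CC(C)[C:9]([OH:4])=[O:1]`. The step drawn here, read from left to right, is an oxidation of a pyridine at nitrogen to its N-oxide by a peracid.

On the left stands a pyridine, a six-membered ring whose one nitrogen is N8, with a trifluoromethyl group on the ring carbon right beside N8. Its partner is the peracid, which has an isopropyl group on the carbonyl carbon C9. In that molecule C9 carries O4 as its double-bonded oxygen and O1 as its single-bonded one, and O1 continues through a single bond to O6, the end oxygen, which holds H6. Both molecules are drawn without formal charges.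

On the right stands the N-oxide of that pyridine, with O6 on N8, a plus charge drawn on N8 and a minus charge on O6. The second product is a carboxylic acid, with the former H6 on O4 and O1 as its double-bonded oxygen.

New on the product side are N8-O6, which links the nitrogen to the former end oxygen of the peracid, and H6-O4, which turns the carbonyl oxygen into a hydroxyl oxygen. Gone are O6-H6 and O6-O1. C9-O4 drops to a single bond, and O1-C9 rises to a double bond. O6 is the one atom that passes from one molecule to the other, while H6 stays with the acid part, passing from O6 to O4.

In this class two molecules become two others; the geometries, the harmonic frequencies and the energies all come from one level, B3LYP-D3(BJ)/def2-SVP in the gas phase; a reaction energy here is the product side's energy less the reactant side's, taken between the separate, relaxed molecules of the two sides; free energies are for ideal gases at 298.15 K, each species at 1 atm; the entropy term of a correction is minus that temperature times the change of entropy, so a loss of entropy gives it a plus sign. This step's reaction energy: -22.3 kcal/mol in electronic energy, -20.6 kcal/mol in free energy; the correction is +1.7 kcal/mol. By itself the entropy term is +1.4 kcal/mol: no molecule is gained or lost, so almost none of the free motion becomes vibration, or vibration free motion; the rest of the correction, +0.3 kcal/mol, is zero-point energy and thermal enthalpy. Taking every class together, over 2,488 computed steps in which two molecules become two others, none larger than 24 non-hydrogen atoms, the middle one of the corrections is +1.9 kcal/mol; four in five stay between -0.1 kcal/mol and +3.9 kcal/mol; so the rule by the count of molecules reads, for a step of no known class: its electronic reaction energy unchanged, with 3.9 kcal/mol as the margin. A step run backwards has the opposite correction, though, so that estimate holds only for steps like those counted. +1.0 kcal/mol is the median correction of 58 counted steps of this one class; four in five of them lie from +0.8 kcal/mol to +1.7 kcal/mol; this step lies at the upper end of that range. For a further step of the class: add 1.0 kcal/mol to its electronic reaction energy to obtain the one in free energy; margin 0.7 kcal/mol (how far that range reaches from its median: at least four in five of the counted steps stay within that margin); both margins are on the correction between the two kinds of energy, neither on the level's own error; this class's margin exceeds half of its median correction (0.7 kcal/mol against 1.0 kcal/mol): four in five counted steps are corrected the same way, by anything from +0.8 kcal/mol to +1.7 kcal/mol, so the class's rule gives the sign rather than the amount. On this step the rule by the count of molecules adds nothing: -22.3 kcal/mol against -20.6 kcal/mol computed, 1.7 kcal/mol apart, inside the count's margin of 3.9 kcal/mol. By the class's rule the estimate is -22.3 kcal/mol plus 1.0 kcal/mol, or -21.3 kcal/mol: a gap of 0.7 kcal/mol to the computed -20.6 kcal/mol, inside that rule's margin of 0.7 kcal/mol; of the two the class's rule lands nearer.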